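Student: How do I judge, from the drawing alone, how high the barrier is when these two small rings merge into one ring, and where the saddle point lies?

Here is the problem as it is set. Take the rearrangement `C[C:6]1([C:4]2(N)C[N:2]2C)N=[C:7]1N>>C[C:6]1=[C:4](N)C[N:2](C)[C:7](N)=N1`, in which one molecule gives one molecule. On the convention: barriers are counted from the reactant as the data set optimised it on its own; unless something else is named they are given in electronic energy, in the gas phase, at B3LYP-D3/TZVP. The saddle point and the energies, at B3LYP-D3/TZVP, come from the RGD1 data set, which assigned the saddle point to this reaction with a trained classifier and reports no path followed from it at a DFT level; ours, on the data set's geometries, are the bond orders and charges, at B3LYP-D3(BJ)/def2-SVP. The data set lists this step in the opposite direction: the side told here as the reactant is the one that it lists as the product, and the barrier told here is counted from the data set's own energies of the saddle point and of that side. What is the barrier, and is the transition state early, central or late?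

Let us read the structures. The reactant `C[N:2]1C[C:4]1(N)[C:6]1(C)N=[C:7]1N` holds two three-membered rings. One contains C6, C7 and a nitrogen that is doubly bonded to C7; the other contains C4, N2 and a methylene group. The two rings are joined through C4-C6. C6 carries a methyl group, N2 carries a methyl group, and C4 and C7 each carry an amino group. The product `C[C:6]1=[C:4](N)C[N:2](C)[C:7](N)=N1` is a single six-membered ring. Setting the two drawings side by side, C7-C6 breaks, N2-C4 breaks, N2-C7 forms, and C4-C6 rises to a double bond. The four reacting atoms N2, C4, C6 and C7 make up a ring of four at the transition state.

Now, what would one expect without a computer? The forecaster reasoned that opening two small rings at once should place the product well below the reactant, so that the forming and breaking bonds should be long at the saddle point; that inference is mistaken for the breaking bonds, which by Hammond's postulate tend to be only slightly stretched in a strongly downhill step. The forecaster thought that the amino group on C4 would stabilise positive character building there as N2-C4 lengthens. It reasoned that the amino group on C7 would let that carbon accept the lone pair of N2. The forecaster argued that the bond changes should reinforce each other, so that the barrier should be lower than that of cleaving the carbon-carbon bond of the unsaturated ring alone. It expected N2-C4 to be stretched somewhat less than the N2-C7 contact.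

Take the energies next. For the climb the calculation gives a barrier in electronic energy at B3LYP-D3/TZVP in the gas phase (above the reactant as the data set optimised it on its own) that comes to 31.3 kcal/mol. On that height: the blind forecast of 22.0 kcal/mol for the barrier in electronic energy at B3LYP-D3/TZVP in the gas phase (above the reactant as the data set optimised it on its own) came out 9.3 kcal/mol too low. Between the two sides the calculation gives a -56.7 kcal/mol reaction energy in electronic energy at B3LYP-D3/TZVP in the gas phase (between the molecules of the two sides, each as the data set optimised it on its own). For the way back the calculation gives an 88.0 kcal/mol reverse barrier in electronic energy at B3LYP-D3/TZVP in the gas phase (above the product as the data set optimised it on its own).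

Then the geometry of the four-membered arrangement. The calculated saddle point shows lengths of 1.48 Å for C7-C6 and 2.30 Å for N2-C4 and 2.22 Å for N2-C7 at the transition state. On the breaking bond of the saturated ring: the forecast of 1.95 Å for N2-C4 came out 0.35 Å too short. On the new bond: the forecast of 2.05 Å for N2-C7 came out 0.17 Å too short. Comparing these two distances, N2-C4 at the transition state, 2.30 Å, is longer than N2-C7, 2.22 Å. The forecaster's guess that N2-C4 would be the shorter of the two did not hold.

Lengths alone do not tell how far a bond has changed, and for that we need a definition: by bond order is meant the Wiberg bond order in the IAO basis, by charge the IAO charge, at B3LYP-D3(BJ)/def2-SVP on the data set's geometries. On how far each has come: N2-C4 has made 83% of its change in bond order at the transition state, N2-C7 has made 24% of its change in bond order, and C7-C6 has made 10% of its change in bond order. For the two bonds to N2, at the transition state, N2-C4 is further along than N2-C7. For the two breaking bonds, at the transition state, C7-C6 is less advanced than N2-C4. The bond joining the two rings shows a C4-C6 bond order of 1.10 at the transition state. The charges there give N2 with a charge of -0.50 e and C4 with a charge of 0.24 e. For the position of the saddle point the calculation offers one figure: on average the three forming and breaking bonds stand at 39% of their change in bond order, and the saddle point is early.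

Answer: a barrier of 31.3 kcal/mol in electronic energy at B3LYP-D3/TZVP in the gas phase (above the reactant as the data set optimised it on its own); an early transition state.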